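`CC(O)([C:5](O)=[O:8])[CH2:2][NH2:4]`

Six atoms make up the ring in which the bonds change at the saddle point: C2, H2, C5, O8, H4 and N4. The reactant `CC(O)([C:5](O)=[O:8])[CH2:2][NH2:4]` carries an aminomethyl group and a carboxylic acid group on the same quaternary carbon. That carbon links C2 to C5 but lies outside the ring of reacting atoms.

What happens inside the ring? Two hydrogens change places. C2-H2 breaks and C5-H2 forms, so a hydrogen passes from the methylene carbon to the acid carbon. N4-H4 breaks and O8-H4 forms, so the second hydrogen passes from the amine nitrogen to the carbonyl oxygen. C2-N4 rises to a double bond, and C5-O8 drops to a single bond. The product `[H]/[N:4]=[CH:2]/C(C)(O)[CH:5](O)[OH:8]` has an imine at one end, and at the other a carbon that bears two hydroxyl groups and the hydrogen that came over.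

Where do the geometries come from, and how are the energies counted? For all that comes next, the level is B3LYP-D3(BJ)/def2-SVP in the gas phase and the energies are given in electronic energy, unless something else is named; a barrier is counted from the minimum at the reactant end of the path. The saddle point and the minima on both sides were optimised there; every other level named below is a single point on those structures.

That leaves three things open. What does the dispersion term do to the barrier of this step? What does the change to the other level do? How high is the barrier at each level?

The dispersion term is taken up before the rest. According to the calculation, at B3LYP-D3(BJ)/def2-SVP, in electronic energy, the D3(BJ) dispersion term moves the barrier, counted from the minimum at the reactant end of the path, by 0.4 kcal/mol, which counts as about the same.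

Next comes the change of level on the same structures. Here going from B3LYP-D3(BJ)/def2-SVP to ωB97M-V/def2-TZVP//B3LYP-D3(BJ)/def2-SVP, in electronic energy in the gas phase, raises the barrier, counted from the minimum at the reactant end of the path, by 3.1 kcal/mol.

How high, then, is the barrier itself for this double hydrogen transfer, level by level? In the calculation, on the geometries optimised at B3LYP-D3(BJ)/def2-SVP, the saddle point's and those of the minima on both sides, the barrier in electronic energy above the minimum at the reactant end of the path in the gas phase comes to 71.7 kcal/mol at B3LYP-D3(BJ)/def2-SVP, 72.1 kcal/mol at B3LYP/def2-SVP and 74.8 kcal/mol at ωB97M-V/def2-TZVP.

What remains is the energy of the imine product against the amino acid. The geometry's own level yields a reaction energy in electronic energy between the minima at the two ends of the path at B3LYP-D3(BJ)/def2-SVP in the gas phase that comes to 25.5 kcal/mol. With the dispersion term left out there is a reaction energy in electronic energy between the minima at the two ends of the path at B3LYP/def2-SVP//B3LYP-D3(BJ)/def2-SVP in the gas phase that comes to 25.6 kcal/mol. The third level returns a reaction energy in electronic energy between the minima at the two ends of the path at ωB97M-V/def2-TZVP//B3LYP-D3(BJ)/def2-SVP in the gas phase that comes to 24.2 kcal/mol.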